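We begin at the frontier orbitals, with both molecules on the board: `C1C[N+:6]([O-:1])=[CH:3]C1.C/[N:9]=[CH:5]/CC(F)(F)F>>C[N:9]1[O:1][N:6]2CCC[C@@H:3]2[C@@H:5]1CC(F)(F)F`. Here partner A is `[O-:1][N+:6]1=[CH:3]CCC1`, which bears O1, C3 and N6, and partner B is `C/[N:9]=[CH:5]/CC(F)(F)F`, which bears C5 and N9. In the left-hand column we write the HOMO of partner A at -5.8 eV at B3LYP-D3(BJ)/def2-SVP and the LUMO of partner A at -0.4 eV at B3LYP-D3(BJ)/def2-SVP. Beside them go the HOMO of partner B at -7.2 eV at B3LYP-D3(BJ)/def2-SVP and the LUMO of partner B at -0.5 eV at B3LYP-D3(BJ)/def2-SVP. Which pairing of a filled orbital with an empty one has the narrower gap? The gap from the HOMO of partner A to the LUMO of partner B at B3LYP-D3(BJ)/def2-SVP, 5.2 eV, is smaller than the gap from the HOMO of partner B to the LUMO of partner A at B3LYP-D3(BJ)/def2-SVP, 6.8 eV.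

The step drawn here, read from left to right, is a 1,3-dipolar cycloaddition of a nitrone to an imine. This way round is one of two ways in which these two partners could add; calculation alone does not settle which way such partners take in an experiment.

Now let us read the drawing slowly. In partner A, C3 is a ring carbon double-bonded to N6, and O1 sits on N6; the formal negative charge is on O1 and the formal positive charge on N6. In partner B, C5 is double-bonded to N9, C5 carries a methylene bearing the trifluoromethyl group, and N9 carries a methyl group. C3-C5 forms and O1-N9 forms. C3-N6 drops to a single bond, and so does C5-N9. We follow the exo transition state.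

How far has each new bond come at the saddle point, and where between the two ends does that point lie? In the optimised structure we find C3-C5 at 1.89 Å and O1-N9 at 2.10 Å at the transition state. For scale, the finished ring has C3-C5 measuring 1.57 Å at the product end of the path, with O1-N9 measuring 1.49 Å. A word on our yardstick: the charges are IAO charges and the bond orders are of Wiberg's kind, in the IAO basis, at B3LYP-D3(BJ)/def2-SVP. The saddle point carries a bond order of 0.57 for C3-C5 at the transition state and a bond order of 0.37 for O1-N9. C3-C5 has covered 60% of the way to its product bond order, and O1-N9 has covered 41% of the way to its product bond order. At the transition state, C3-C5 is further along than O1-N9. The saddle point is central, and along the path the bonds change in one stage.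

Which way has charge moved between the partners? Partner A has given up 0.11 e of charge at the transition state, and partner B has taken up 0.11 e of charge at the transition state.

Now we turn to energies, and we fix the convention: the setting, unless another is named: free energy (low modes after Grimme, 1 atm), ωB97M-V/def2-TZVP//B3LYP-D3(BJ)/def2-SVP, the gas phase, with a barrier measured from the separated molecules. What does it cost to bend each partner into shape? The electronic distortion energy of partner B at B3LYP-D3(BJ)/def2-SVP in the gas phase, 18.5 kcal/mol, is smaller than that of partner A, 22.2 kcal/mol. Once bent, the two partners meet with an electronic interaction energy of -23.1 kcal/mol between the two distorted partners at the transition state at B3LYP-D3(BJ)/def2-SVP in the gas phase.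

How high is the climb? The calculation gives a 39.7 kcal/mol barrier in free energy (low modes after Grimme, 1 atm) above the separated molecules at ωB97M-V/def2-TZVP//B3LYP-D3(BJ)/def2-SVP in the gas phase. And where does the step end? We close the profile with a reaction energy that comes to 19.1 kcal/mol in free energy (low modes after Grimme, 1 atm) between the separate, relaxed molecules of the two sides at ωB97M-V/def2-TZVP//B3LYP-D3(BJ)/def2-SVP in the gas phase.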